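The bonds to be made in `C[CH:4]=[C:1]=O.O=[N+]([O-])c1cccc([CH:9]=[O:2])c1>>C[C@H:4]1[C:1](=O)[O:2][C@H:9]1c1cccc([N+](=O)[O-])c1` are C4-C9 and C1-O2; as drawn, none is broken outright, C4-C1 drops to a single bond, and C9-O2 drops to a single bond. The step drawn here, read from left to right, is a [2+2] cycloaddition of a ketene with a carbonyl compound to a beta-lactone. One molecule is the ketene `C[CH:4]=[C:1]=O`, a chain of C4, C1 and the oxygen on C1. C1 carries two double bonds, one to C4 and one to that oxygen, and bears no hydrogen. C4 bears a methyl group and one hydrogen. The other molecule is the aldehyde `[O:2]=[CH:9]c1cccc([N+](=O)[O-])c1`. Its carbonyl carbon C9 bears one hydrogen and a benzene ring, and it is doubly bonded to O2, which bears nothing further. On the benzene ring a nitro group stands meta to the ring carbon that carries C9, with one ring carbon between the two substituents. The nitro group is drawn with a positive nitrogen and one negative oxygen, and each of the two reacting molecules is neutral overall. C4-C9 joins the methyl-bearing end of the ketene to the carbonyl carbon of the aldehyde, and C1-O2 joins the middle carbon of the ketene to the aldehyde oxygen. The methyl group, the benzene ring, the nitro group and the oxygen on C1 stand outside the list of changing bonds. The product `C[C@H:4]1[C:1](=O)[O:2][C@H:9]1c1cccc([N+](=O)[O-])c1` holds a new ring of four atoms, C4, C1, O2 and C9. In it C1 is a carbonyl carbon, C4 keeps its methyl group and one hydrogen, C9 keeps the benzene ring and one hydrogen, and C4 and C9 are both drawn as stereocentres. Both barriers count from the separated molecules, at B3LYP-D3(BJ)/def2-SVP in the gas phase, with geometries and harmonic frequencies of that level; in this class two molecules meet at the saddle point. The energy that vibrations keep at absolute zero, the zero-point energy, differs between starting point and saddle point: that difference is added. In electronic energy 18.3 kcal/mol, with zero-point energy 19.5 kcal/mol: this reaction's correction comes to +1.2 kcal/mol. 380 reactions counted for the class: a median correction of +1.6 kcal/mol, four in five between +1.2 kcal/mol and +1.9 kcal/mol. Adding 1.6 kcal/mol to the electronic barrier of each of these reactions gave the one with zero-point energy to within 0.4 kcal/mol in at least four cases in five: the margin to keep. For this reaction the sum is 19.9 kcal/mol, the computed barrier 19.5 kcal/mol: a gap of 0.4 kcal/mol, inside the margin.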